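The bonds to be made and broken are read from the reaction as drawn, `FC(F)(F)[C:9]#[N+:1][O-:5].COC[C:7](C)=[S:4]>>COC[C@@:7]1(C)[O:5][N:1]=[C:9](C(F)(F)F)[S:4]1`: C9-S4 forms, O5-C7 forms, and no bond of either reactant breaks outright. The reactants are the nitrile oxide `[O-][N+]#CC(F)(F)F` and the thiocarbonyl compound `COCC(C)=S`, and the product is the ring compound `COC[C@@]1(C)ON=C(C(F)(F)F)S1`. The step drawn here, read from left to right, is a 1,3-dipolar cycloaddition of a nitrile oxide to a thiocarbonyl group.

Take the nitrile oxide. Its reacting chain runs C9, N1, O5, with C9-N1 drawn as a triple bond and O5-N1 as a single bond, a formal positive charge on N1 and a formal negative charge on O5. The two ends of that chain, C9 and O5, are the atoms that take up new bonds. C9 carries one substituent, the trifluoromethyl group, joined directly to it. N1 is bonded to C9 and O5 alone, and O5 is terminal.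

Now the thiocarbonyl compound. S4 is terminal and is joined by a double bond to C7. C7 bears a methyl group and a methoxymethyl group. The ether oxygen of the methoxymethyl group stands one methylene away from C7, and its bonds stay as drawn. None of the reacting atoms C9, N1, O5, S4 and C7 carries a hydrogen.

The drawn step pairs C9 with S4 and O5 with C7. In the product, C9-N1 drops to a double bond and S4-C7 drops to a single bond, while O5-N1 is drawn as a single bond on both sides of the arrow. The ring of the product runs O5, N1, C9, S4, C7 and back to O5, and it carries no formal charges. C9 keeps the trifluoromethyl group and is now bonded to N1 and S4. C7 is now a saturated carbon with four different substituents, namely O5, S4, the methyl group and the methoxymethyl group, and the product is drawn with one configuration at that centre. At the saddle point the reacting atoms form a ring of five atoms.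

A bond's progress is the share made of its change in Wiberg bond order from end to end of the path; the energies, electronic, in the gas phase, at B3LYP-D3(BJ)/def2-SVP, count from the complex of the two partners. The barrier comes to 8.2 kcal/mol, the reaction energy to -35.2 kcal/mol. The saddle point has C9-S4 at 2.38 Å (bond order 0.30) and O5-C7 at 2.60 Å (bond order 0.14). On the mean the two forming bonds have come 22% of their way at the saddle point; the 64 steps of its class computed alike show a median of 23%, eight of ten between 18% and 24%: this step lies inside that span. Of these steps the half with a reaction energy of -35.4 kcal/mol or under has its saddle points at a median of 20%, the other half at 24%: in this class the bonds have come less far at the saddle points of the more downhill steps; this step is of the less downhill half. Beside two other classes computed alike, from the most downhill on, each with its median reaction energy and the median of how far the bonds have come at its saddle points: this step's own class, 64 steps: -35.4 kcal/mol, 23%; 62 steps of the kind a 1,3-dipolar cycloaddition of a nitrone to an imine: -12.4 kcal/mol, 44%; 76 steps of the kind an uncatalysed transfer of two hydrogens from an alcohol to an imine: +3.8 kcal/mol, 52%. In this step's class the bonds have come within 5 points of the class's median in eight of ten or more of the steps: so much to allow for on a next step of the class; less far the more downhill that next step is. B3LYP-D3(BJ)/def2-SVP puts this step's reaction energy too high: on the same geometries ωB97M-V/def2-TZVP gives -45.5 kcal/mol. At ωB97M-V/def2-TZVP the median reaction energy for this step's class would be about -45 kcal/mol in place of -35.4 kcal/mol.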